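How far along its path does the saddle point of this step lie, and where does that stand among steps of its kind?

Let us start with the groups on and next to the reacting atoms, as the drawing has them: `CC(=O)[CH:4]=[N+:8]=[N-:3].C[C:7](C1CC1)=[CH2:9]>>CC(=O)[C@@H:4]1[N:8]=[N:3][CH2:9][C@@:7]1(C)C1CC1`. The step drawn here, read from left to right, is a 1,3-dipolar cycloaddition of a diazo compound to an alkene.

Take the diazo compound, `CC(=O)[CH:4]=[N+:8]=[N-:3]`. C4 carries one hydrogen and an acetyl group, whose carbonyl carbon stands right next to C4 and bears a methyl group. C4 is double-bonded to N8, which has a formal plus charge, and N8 is double-bonded to the terminal N3, which has a formal minus charge.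

Now the alkene, `[CH2:9]=[C:7](C)C1CC1`. C7 carries a methyl group and a cyclopropyl group and has no hydrogen. It is double-bonded to C9, a methylene end with two hydrogens and no other group. The cyclopropyl group is joined to C7 through one of its ring carbons. That ring of three carbons appears unchanged in the product, and so does the acetyl group.

Next, the bonds. Two bonds form: C4-C7 joins the diazo carbon to the alkene carbon with the two groups, and N3-C9 joins the terminal nitrogen to the methylene end. C4-N8 drops to a single bond, and C7-C9 drops to a single bond. N8-N3 is drawn as a double bond in the reactant and in the product. The formal charges on N8 and N3 are gone in the product, `CC(=O)[C@@H]1N=NC[C@@]1(C)C1CC1`.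

Walk round the ring of that product: C4 to N8, N8 to N3, N3 to C9, C9 to C7, and C7 back to C4. Of these links, C4-N8, N8-N3 and C7-C9 are present in the reactants, and C4-C7 and N3-C9 are the new bonds. C4 keeps its hydrogen and its acetyl group, and C7 keeps its methyl and cyclopropyl groups, so each of these two atoms holds four different groups in the product, with its configuration drawn. C9 now stands between N3 and C7.

At the saddle point the reacting atoms form a ring of five atoms. How far have C4-C7 and N3-C9 come at that point, and how does this step compare with others of its class?

At B3LYP-D3(BJ)/def2-SVP in the gas phase: electronic energies, counted from the complex of the two partners; a bond's progress is the share made of its change in Wiberg bond order between the path's two ends. 24.7 kcal/mol is the barrier, -14.4 kcal/mol the reaction energy. At the saddle point C4-C7 measures 2.29 Å (bond order 0.34) and N3-C9 measures 2.10 Å (bond order 0.41). 38%: so far, on the mean, the two forming bonds have come at the saddle point; over 657 steps of the class, computed alike, the median is 34%, and the middle eight tenths run from 27% to 39%: this step lies at the upper edge of that span, within a point of its end. These steps split at their median reaction energy, -23.3 kcal/mol: the more downhill half has its saddle points at a median of 32%, the other half at 37%: in this class the bonds have come less far at the saddle points of the more downhill steps; this step is of the less downhill half. Three classes computed alike, in the order of their median reaction energies, each with that median and with the median of how far the bonds have come at its saddle points: 1,461 steps of the kind a 1,3-dipolar cycloaddition of a nitrile oxide to an alkene: -34.6 kcal/mol, 26%; this step's own class, 657 steps: -23.3 kcal/mol, 34%; 67 steps of the kind a [1,7]-sigmatropic hydrogen shift: -3.7 kcal/mol, 49%. On a next step of this step's class allow for 7 points to either side of the class's median: eight of ten or more of its steps lie within that; less far the more downhill that next step is. For steps of this kind the more reliable ωB97M-V/def2-TZVP puts the reaction energy about 8 kcal/mol lower than B3LYP-D3(BJ)/def2-SVP does, which would make it about -22 kcal/mol for this step. At ωB97M-V/def2-TZVP the median reaction energy for this step's class would be about -31 kcal/mol in place of -23.3 kcal/mol. At ωB97M-V/def2-TZVP the median reaction energy for the 1,3-dipolar cycloaddition of a nitrile oxide to an alkene would be about -45 kcal/mol in place of -34.6 kcal/mol.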